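Notes to self: same two starting molecules, two ways of pairing their ends, and the pairing is all that differs. `Cl/[CH:6]=[CH:3]/[CH:1]=[CH2:9]` is a four-carbon chain, C9, C1, C3, C6, with double bonds at C9-C1 and C3-C6. C9 is a bare methylene end and C6 carries the chlorine. `N#C[C:2](C#N)=[CH2:8]` has a double bond C2-C8, with C8 the methylene end and C2 the end with the two cyano groups.

The meta path is drawn as `Cl/[CH:6]=[CH:3]/[CH:1]=[CH2:9].N#C[C:2](C#N)=[CH2:8]>>N#C[C:2]1(C#N)[CH2:9][CH:1]=[CH:3][C@@H:6](Cl)[CH2:8]1`. Here C9-C2 forms and C6-C8 forms, and in the product C8 stands between C2 and the chlorine carbon. The ortho path crosses the pairing: C9-C8 forms and C6-C2 forms, giving `N#C[C:2]1(C#N)[C@@H:6](Cl)[CH:3]=[CH:1][CH2:9][CH2:8]1`, where the chlorine carbon is bonded directly to C2.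

Both products have a six-membered ring. In both, C1-C3 rises to a double bond, while C9-C1, C3-C6 and C2-C8 each drop to a single bond. At each transition state the reacting atoms form a ring of six atoms.

Things to settle: how far along is each pair of new bonds at its transition state? How high is each barrier? Which end of the C2-C8 unit has its new bond further on?

Start with the geometry. Along the meta path, the two new bonds stand at 2.53 Å for C9-C2 and 2.03 Å for C6-C8 at the meta transition state. Along the ortho path, they stand at 2.01 Å for C9-C8 and 2.75 Å for C6-C2 at the ortho transition state.

Those are distances; now for progress. Terms for later: by bond order is meant the Wiberg bond order in the IAO basis, at B3LYP-D3(BJ)/def2-SVP. For the meta path, on average the two forming bonds stand at 36% of their change in bond order at the meta transition state. For the ortho path, on average the two forming bonds stand at 31% of their change in bond order at the ortho transition state.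

Now the energies, and the convention for them: what follows is electronic energy at ωB97M-V/def2-TZVP on geometries from B3LYP-D3(BJ)/def2-SVP in the gas phase, with each barrier counted from the separated molecules, wherever nothing else is named. How high are the two barriers? In the calculation, from the meta path to the ortho path the barrier in electronic energy above the separated molecules at ωB97M-V/def2-TZVP//B3LYP-D3(BJ)/def2-SVP in the gas phase goes down by 2.2 kcal/mol, from 15.7 kcal/mol to 13.5 kcal/mol. Verdict on the fork: the ortho path is favoured over the meta path, of the paths computed.

And the two products? Here the reaction energy in electronic energy between the separate, relaxed molecules of the two sides at ωB97M-V/def2-TZVP//B3LYP-D3(BJ)/def2-SVP in the gas phase on the meta path, -46.4 kcal/mol, is lower than that on the ortho path, -44.6 kcal/mol.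

Next, what sets the two transition states apart, one question at a time. Where do they sit along their paths? Computed, the transition state is early in both paths. How do the mean shares of the forming bonds compare? Here the mean share of their change in bond order that the two forming bonds have made at the meta transition state, 36%, and that at the ortho transition state, 31%, are about the same.

How evenly do the two new bonds share the work on each path? For that, the synchronicity at the meta transition state, 0.65, is larger than that at the ortho transition state, 0.47.

Back to the open question about C8 and C2, taking each path in turn. On the meta path, at the meta transition state, C9-C2 is less advanced than C6-C8. On the ortho path, at the ortho transition state, C9-C8 is further along than C6-C2.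

One closing check on the barriers: the barrier in electronic energy above the separated molecules at B3LYP-D3(BJ)/def2-SVP in the gas phase on the ortho path, 5.8 kcal/mol, is lower than that on the meta path, 9.2 kcal/mol.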